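`c1cc([C:7]#[N+:5][S-:9])ccc1C1CC1.C[CH:1]=[CH2:8]`

Bonds to make and break, by label: those among C7, N5, S9, C1 and C8 in `c1cc([C:7]#[N+:5][S-:9])ccc1C1CC1.C[CH:1]=[CH2:8]>>C[C@@H:1]1[C:7](c2ccc(C3CC3)cc2)=[N:5][S:9][CH2:8]1`. The step drawn here, read from left to right, is a 1,3-dipolar cycloaddition of a nitrile sulfide to an alkene.

The nitrile sulfide is a three-atom unit, C7, N5 and S9, hanging on a benzene ring. C7 carries that ring and is joined to N5 by a triple bond as drawn. N5 bears a formal plus charge. S9, the terminal atom, bears a formal minus charge and is joined to N5 by a single bond. The two charges cancel, so the molecule is neutral overall. Opposite C7 on the benzene ring stands a cyclopropyl group, a three-membered carbon ring, and none of its bonds changes in this step.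

The other molecule is propene, with its one double bond between C1 and C8. C1 carries the methyl group and one hydrogen. C8 is the methylene end, with two hydrogens.

Two bonds form: C7-C1 and S9-C8. The carbon end of the three-atom unit thus joins the methyl-bearing alkene carbon, and the sulfur end joins the methylene end. No bond breaks outright. C7-N5 goes from triple to double as drawn, and C1-C8 drops to a single bond. The nitrogen-sulfur bond stays single as drawn.

What is new in the product is a neutral five-membered ring of C1, C7, N5, S9 and C8, with both formal charges gone. C7 now bears the aryl group, C1 and a double bond to N5. C1 is a stereocentre, drawn as one configuration, with its methyl group and hydrogen. C8 is a ring methylene bonded to S9.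

Counted from the separated molecules; in this class two molecules meet at the saddle point; all at B3LYP-D3(BJ)/def2-SVP, geometries and harmonic frequencies too, as ideal gases at 298.15 K and 1 atm each. A Gibbs free energy of activation adds to the electronic barrier the changes in zero-point energy, thermal enthalpy and, times minus the temperature, entropy. In electronic energy 6.6 kcal/mol, in free energy 19.9 kcal/mol: this reaction's correction comes to +13.3 kcal/mol. The entropy term alone comes to +12.8 kcal/mol: at the saddle point two molecules move as one unit, and free motion has turned into vibration. 491 reactions counted for the class: a median correction of +13.3 kcal/mol, four in five between +12.2 kcal/mol and +14.8 kcal/mol; here it lies inside that range. What to try on a further reaction of the class: add 13.3 kcal/mol, allow a margin of 1.5 kcal/mol; at least four cases in five stayed inside that. Here: 19.9 kcal/mol by the sum, 19.9 kcal/mol by the calculation: 0.0 kcal/mol apart, inside the margin.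

How often such an estimate holds was counted on some computed cases of the class; for further cases it may hold less often.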